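The forecaster saw the two reactants, `O=[C:4](O)[CH3:3]` and `C=[C:7]=[NH+:2][O-:9]`, the single product `C=[C:7]([NH:2][O:9][C:4](=O)O)[CH3:3]`, and the roster of bonds that change. It saw no energy, no distance and no bond order from any calculation. What the drawings themselves show is plain enough. The methyl carbon C3 is bonded to the carboxyl carbon C4 in the acid, and in the product it is bonded to C7. C3-C4 breaks, C3-C7 forms, and C4-O9 forms. The atoms C3, C4, O9, N2 and C7 close a ring of five at the saddle point. The formal charges drawn on N2 and O9 in the reactant are absent in the product.

The forecaster reasoned that the cost would lie in cleaving a carbon-carbon single bond that has no activation. It thought that the methyl group offers no leaving-group ability, and it judged the carboxyl carbon of the acid to be only mildly electrophilic. The forecaster held that the oxide oxygen should be a good nucleophile and that the central carbon of the cumulene should accept the methyl group. The forecaster argued that a methyl carbon bridging two centres in a five-membered ring would be a poor arrangement, geometrically and electronically, so it expected a barrier above that of ordinary cycloadditions. The forecaster expected the product to be the more stable side, since it thought that the formal charges are quenched and that stronger bonds are gained. It reasoned that this would pull the transition state toward the reactants, but it expected the intrinsic difficulty of the methyl transfer to hold it near the middle. The forecaster expected the breaking bond to be stretched at the transition state and the new bond to oxygen to be still long.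

Geometry comes before energy in the calculation. The saddle point shows lengths of 2.18 Å for C3-C7 and 1.61 Å for C4-O9 and 1.89 Å for C3-C4 at the transition state. For what follows, by bond order is meant the Wiberg bond order in the IAO basis, by charge the IAO charge, at B3LYP-D3(BJ)/def2-SVP on the data set's geometries. On how far the bonds at C4 have come: C4-O9 stands at 60% of its change in bond order at the transition state, and C3-C4 stands at 44% of its change in bond order. For the remaining new bond, C3-C7 stands at 32% of its change in bond order. Over the set, the three forming and breaking bonds have made 46% of their change in bond order on average, and the calculation gives a synchronicity of 0.84 at the transition state. The methyl carbon and the atom that hands it over carry -0.50 e on C3 at the transition state and 0.57 e on C4.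

The energies need a convention: the level is B3LYP-D3/TZVP in the gas phase and the energies are given in electronic energy, unless something else is named; a barrier is counted from the separate reactants, each as the data set optimised it on its own. The energies are the RGD1 data set's own, at B3LYP-D3/TZVP; the set assigned the saddle point to this reaction with a trained classifier and reports no path followed from it at a DFT level; bond orders and charges are ours, at B3LYP-D3(BJ)/def2-SVP on the data set's geometries. For the forward direction the calculation gives a 50.9 kcal/mol barrier in electronic energy at B3LYP-D3/TZVP in the gas phase (above the separate reactants, each as the data set optimised it on its own). Between the two sides it gives a reaction energy of -51.1 kcal/mol in electronic energy at B3LYP-D3/TZVP in the gas phase (between the molecules of the two sides, each as the data set optimised it on its own). The way back has a reverse barrier of 102.0 kcal/mol in electronic energy at B3LYP-D3/TZVP in the gas phase (above the product as the data set optimised it on its own).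

The verdicts can now be taken item by item. On the height of the step, the blind forecast of 55.0 kcal/mol for the barrier in electronic energy at B3LYP-D3/TZVP in the gas phase (above the separate reactants, each as the data set optimised it on its own) came out 4.1 kcal/mol too high. On the bond to oxygen, the blind forecast of 1.90 Å for C4-O9 at the transition state came out 0.29 Å too long. On the bond to the methyl carbon in the acid, the forecast of 2.05 Å for C3-C4 came out 0.16 Å too long. On the character of the saddle point, the blind forecast that the transition state would be central holds: the saddle point is central.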